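`Cl[C:8]#[N+:3][O-:1].COC[C:4]#[N:6]`

Question: what does exchanging the methoxymethyl group on C4 for an oxazol-2-yl group do to the barrier and to the transition state of this ring closure?

Both reactions share one partner, `Cl[C:8]#[N+:3][O-:1]`, in which C8 carries chlorine and is triply bonded to N3, with O1 on N3. Both also share the reacting part of the other partner, the triple bond C4-N6. Drawn for the methoxymethyl member, the reaction is `Cl[C:8]#[N+:3][O-:1].COC[C:4]#[N:6]>>COC[c:4]1[o:1][n:3][c:8](Cl)[n:6]1`. In both members the bonds C8-N6 and O1-C4 form, and the atoms O1, N3, C8, N6 and C4 end up in a ring of five atoms.

What differs is one group. The partner carrying it is `COC[C:4]#[N:6]` in the methoxymethyl member and `[N:6]#[C:4]c1ncco1` in the oxazol-2-yl member. The group sits next to the reacting atoms: it is bonded to C4, the carbon that takes on the new bond to O1. The path from the group to C8 runs through C4 and N6.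

Several things are open. How high is the barrier in each member? Does O1-C4, forming at the carbon that bears the group, differ in length or progress between the two transition states? Does C8-N6, forming at the end away from the group, differ? Where does each reaction end?

The barrier comes to hand at once. What follows is electronic energy at ωB97M-V/def2-TZVP on geometries from B3LYP-D3(BJ)/def2-SVP in the gas phase wherever nothing else is named, with each barrier counted from the separated molecules. For this one group on C4, going from the oxazol-2-yl member to the methoxymethyl member lowers the barrier in electronic energy above the separated molecules at ωB97M-V/def2-TZVP//B3LYP-D3(BJ)/def2-SVP in the gas phase by 2.0 kcal/mol, from 10.7 kcal/mol to 8.7 kcal/mol.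

Each member's transition state comes next. The group stands on C4. The bond to ask about at once is O1-C4, and then C8-N6, and then how evenly the two change. Bond orders are Wiberg bond orders in the IAO basis, at B3LYP-D3(BJ)/def2-SVP. The two members are about the same in the C8-N6 distance, the O1-C4 distance, the mean share of their change in bond order that the two forming bonds have made and the synchronicity, all at the transition state.

Where on the path does the saddle point lie? Here, the transition state is early in both members.

Each path ends in a ring with chlorine on C8 and the varied group on C4, namely `COCc1nc(Cl)no1` and `Clc1noc(-c2ncco2)n1`. For these two products, the reaction energy in electronic energy between the separate, relaxed molecules of the two sides at ωB97M-V/def2-TZVP//B3LYP-D3(BJ)/def2-SVP in the gas phase for the oxazol-2-yl member, -70.4 kcal/mol, is lower than that for the methoxymethyl member, -68.3 kcal/mol.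

One further pair of barriers stands beside those already given. The barrier in electronic energy above the separated molecules at B3LYP-D3(BJ)/def2-SVP in the gas phase for the methoxymethyl member, 5.4 kcal/mol, is lower than that for the oxazol-2-yl member, 7.5 kcal/mol.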